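Student: Which bonds change in this step, and what do its reacting atoms carry as drawn?

Tutor: Begin with the drawing, `CC(C)C[c:8]1[n:1][n:9][n:6](-c2ccccc2)[n:2]1>>CC(C)C[C:8]#[N+:2][N-:6]c1ccccc1.[N:1]#[N:9]`, and with the groups on the ring: C8 carries an isobutyl group through its methylene carbon, and N6 carries a phenyl group.

The step drawn here, read from left to right, is a loss of dinitrogen from a 2-substituted tetrazole to a nitrile imine.

The reactant, `CC(C)C[c:8]1[n:1][n:9][n:6](-c2ccccc2)[n:2]1`, has a five-membered ring of one carbon and four nitrogens. In ring order the atoms are C8, N1, N9, N6 and N2, and N2 is bonded back to C8. N1, N9 and N2 carry no substituent.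

Two bonds break, C8-N1 and N6-N9. C8-N1 ties N1 to the carbon, and N6-N9 ties N9 to the nitrogen with the phenyl group. With both bonds gone the ring is open, and N1 and N9 leave as a molecule of their own, `[N:1]#[N:9]`. N9-N1 is drawn there as a triple bond.

The other product, `CC(C)C[C:8]#[N+:2][N-:6]c1ccccc1`, is an open chain of C8, N2 and N6. C8-N2 is drawn in it as a triple bond. N2 carries a formal positive charge and N6 a formal negative charge, and the two charges cancel, so this product is neutral overall. C8 now has two neighbours, the methylene carbon and N2, and N6 also has two, N2 and the phenyl carbon.

Every barrier here is an electronic energy at B3LYP-D3(BJ)/def2-SVP; a barrier is counted from the reactant at its lowest located minimum; a solvent model enters by single points alone, on the geometries optimised in the gas phase. This step's barrier stands at 39.7 kcal/mol in a conductor-like polarizable continuum model of acetonitrile and at 40.0 kcal/mol in the SMD (solvation model based on density) continuum model of acetonitrile; the shift with the change of model is +0.3 kcal/mol. In the class as counted, 274 steps, this change of model moves the barrier by +1.1 kcal/mol in the median; +0.7 kcal/mol to +1.3 kcal/mol covers eight of ten steps; this step is one of the counted; it lies below that span. When a further step of the class is taken up, the estimate of the barrier in the SMD model of acetonitrile is the value in the conductor-like model of acetonitrile plus 1.1 kcal/mol; the margin that goes with the estimate is 0.4 kcal/mol (so far does the span reach from its median); the margin is on the shift alone, not on how true either model is. On the present step 39.7 kcal/mol plus 1.1 kcal/mol comes out at 40.8 kcal/mol; in the SMD model of acetonitrile the calculation finds 40.0 kcal/mol, a distance of 0.8 kcal/mol, outside the margin; with nothing added the gap would be 0.3 kcal/mol: on this step the rule does worse than leaving the barrier as it is.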